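On seeing the structures, the forecaster thought of a nitrone meeting a terminal aryl alkyne. I write the step down before anything else: `CC[N+:9](=[CH2:6])[O-:8].Fc1cccc([C:4]#[CH:3])c1>>CC[N:9]1[CH2:6][C:4](c2cccc(F)c2)=[CH:3][O:8]1`. As drawn, from left to right, this step is a 1,3-dipolar cycloaddition of a nitrone to an alkyne. Partner A is `[CH2:6]=[N+:9]([O-:8])CC`, which bears C6, O8 and N9, and partner B is `[CH:3]#[C:4]c1cccc(F)c1`, which bears C3 and C4.

I read the drawing next. C6 is a methylene end, double-bonded to N9. N9 carries an ethyl group and O8. C4 bears the fluorophenyl ring. C3 bears the terminal hydrogen. Two bonds form, C6-C4 and O8-C3. The drawn product has a ring of five atoms: N9, C6, C4, C3 and O8. C6-N9 drops to a single bond, and C4-C3 drops from a triple to a double bond. The fluorine stands meta to the alkyne on the ring.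

I take the forecaster's reasoning in turn. The forecaster reasoned that alkynes should be somewhat less reactive than alkenes toward nitrones. It thought the meta fluorine would offer only mild activation. From those two thoughts the forecaster guessed a barrier above the complex of the two partners.

Then came the lengths. The forecaster expected C6-C4 to run ahead of O8-C3, because it took C4, probably mistakenly, to have the larger alkyne coefficient, which in such an aryl alkyne normally lies on the terminal carbon, C3. It assumed that carbon-carbon bonds at such saddle points would be less stretched than carbon-oxygen bonds, relative to their final length. That gave it a guess for each distance, with C6-C4 the shorter of the two. It judged that both distances would lie beyond bonded values yet inside van der Waals contact. The alkyne should bend only modestly. The forecaster concluded that the transition state would be central, roughly midway along the path.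

Now I go to the saddle point itself, one bond at a time. The optimised structure has C6-C4 measuring 2.25 Å at the transition state. The forecast of 2.20 Å for C6-C4 proved 0.05 Å too short, which counts as a hit. At the oxygen end I find O8-C3 measuring 1.98 Å. The forecast of 2.30 Å for O8-C3 proved 0.32 Å too long. For scale I also need the finished ring, which has C6-C4 measuring 1.51 Å at the product end of the path and O8-C3 measuring 1.35 Å.

Lengths alone leave me short of a position on the path, so I need a second yardstick. Bond orders are Wiberg bond orders in the IAO basis and charges are IAO charges, at B3LYP-D3(BJ)/def2-SVP. What do the forming bonds carry at the saddle point? I read C6-C4 with a bond order of 0.31 at the transition state and O8-C3 with a bond order of 0.39. Three bonds of the old skeleton stand at C6-N9 with a bond order of 1.43, C4-C3 with a bond order of 2.42 and N9-O8 with a bond order of 1.20.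

How far along is each forming bond? C6-C4 has made 30% of its change in bond order, and O8-C3 has made 34% of its change in bond order. At the transition state, O8-C3 and C6-C4 are about equally far along. The two forming bonds have made 32% of their change in bond order on average at the transition state. The blind forecast that the transition state would be central does not hold: the saddle point is early.

I commit to that position and turn to the energies. Unless something else is named, an energy here is an electronic energy at ωB97M-V/def2-TZVP on geometries from B3LYP-D3(BJ)/def2-SVP in the gas phase and a barrier is counted from the complex of the two partners. The path has a single stage. What does each partner pay to reach the saddle point? The electronic distortion energy of partner A at B3LYP-D3(BJ)/def2-SVP in the gas phase, 11.9 kcal/mol, and that of partner B, 10.9 kcal/mol, are about the same. I split the saddle point into its two partners: the 11.9 kcal/mol of electronic energy to distort partner A, the 10.9 kcal/mol of electronic energy to distort partner B and the electronic interaction energy of -13.9 kcal/mol between them add up to the barrier of 8.9 kcal/mol in electronic energy above the separated molecules at B3LYP-D3(BJ)/def2-SVP in the gas phase. For the whole step I get a -45.1 kcal/mol reaction energy at ωB97M-V/def2-TZVP//B3LYP-D3(BJ)/def2-SVP in the gas phase, in electronic energy, between the minima at the two ends of the path.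

One question remains. How high is the climb from the complex? The climb comes out as a barrier of 18.3 kcal/mol at ωB97M-V/def2-TZVP//B3LYP-D3(BJ)/def2-SVP in the gas phase, in electronic energy, above the complex of the two partners. The blind forecast of 15.0 kcal/mol for the barrier in electronic energy above the complex of the two partners at ωB97M-V/def2-TZVP//B3LYP-D3(BJ)/def2-SVP in the gas phase proved 3.3 kcal/mol too low.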